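`C[C:5](=[S:2])[O:9][c:7]1cccc(C2OCCO2)c1`

The bond to be made, C7-S2, and the bond to be broken, C7-O9, can be read off the labelled reaction `C[C:5](=[S:2])[O:9][c:7]1cccc(C2OCCO2)c1>>C[C:5]([S:2][c:7]1cccc(C2OCCO2)c1)=[O:9]`. As drawn, from left to right, this step is a 1,3 shift of an aryl group from oxygen to sulfur in O-aryl thiono compounds. The reactant is a thiono ester of acetic acid, attached through oxygen to a substituted benzene ring. Its central carbon, C5, carries a methyl group, a double bond to S2 and a single bond to O9. S2 is a terminal atom with C5 as its one neighbour, while O9 bridges C5 and C7. C5 is the one atom between O9 and S2. C7 is a ring carbon with O9 as its substituent, and its two ring neighbours each bear a hydrogen. The benzene ring has one further substituent, meta to C7, with one ring carbon between the two substituted positions. That substituent is a five-membered cyclic acetal, a dioxolane ring with two oxygens and two methylene carbons. It is joined to the benzene ring through the carbon that lies between its two oxygens, and this carbon bears one hydrogen. On the way to the product, C7 leaves O9 and becomes bonded to S2, O9-C5 rises to a double bond and C5-S2 drops to a single bond. The product is a thiol ester: S2 now links C5 and C7, O9 is a terminal carbonyl oxygen on C5, and C7 bears sulfur. Both barriers start from the reactant at its lowest located minimum; B3LYP-D3(BJ)/def2-SVP is the level of geometries, harmonic frequencies and energies alike; the gas is ideal, 1 atm, 298.15 K; in this class one molecule passes through the saddle point. To the electronic barrier are added the changes in zero-point energy and thermal enthalpy and the entropy term, which is minus the temperature times the change in entropy. This step's barrier is 42.7 kcal/mol in electronic energy and 39.8 kcal/mol in free energy: a correction of -2.9 kcal/mol. The entropy term alone comes to -1.0 kcal/mol: a single molecule keeps its translation and nearly all its rotation on the way to the saddle point. 253 steps of the class are counted: their median correction is -1.1 kcal/mol, and four of five run from -1.8 kcal/mol to -0.4 kcal/mol; this step's correction lies under that range. A margin of 0.7 kcal/mol around the electronic barrier less 1.1 kcal/mol took in at least four in five of these steps: keep it for a further step. Here: 41.6 kcal/mol with the median correction, 39.8 kcal/mol by the calculation: 1.8 kcal/mol apart, outside the margin.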